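What can be read off the drawn structures? The diene `[CH2:3]=[CH:8]/[CH:4]=[CH:9]/F` carries a fluorine on its end carbon C9, while the other end, C3, is a plain methylene. In the ring of `O=C1[CH:6]=[CH:7]C(=O)C(Br)=C1`, C6 and C7 are joined by a double bond, each of them stands next to a carbonyl group, and the bromine sits on the other double bond of that ring. C3-C6 forms and C9-C7 forms, which gives `O=C1C(Br)=CC(=O)[C@H]2CC=C[C@H](F)[C@@H]12`. At the saddle point the reacting atoms form a ring of six atoms, and the path is the exo one.

How high a climb would the structures suggest? The forecaster reasoned that two carbonyl groups beside C6 and C7 make a strong dienophile, and that the remote bromine adds some pull. It reasoned that the fluorine gives and takes in about equal measure, so the diene should behave like a plain butadiene or a shade worse. For the energy of reaction, the forecaster argued that two pi bonds are traded for two sigma bonds, and it expected the lost conjugation of the ring to cost only a part of that gain.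

An energy needs its convention: what follows is electronic energy at ωB97M-V/def2-TZVP on geometries from B3LYP-D3(BJ)/def2-SVP in the gas phase wherever nothing else is named, with each barrier counted from the separated molecules. For this saddle point the calculation finds a barrier in electronic energy above the separated molecules at ωB97M-V/def2-TZVP//B3LYP-D3(BJ)/def2-SVP in the gas phase that comes to 16.5 kcal/mol. On the climb, the blind forecast of 16.0 kcal/mol for the barrier in electronic energy above the separated molecules at ωB97M-V/def2-TZVP//B3LYP-D3(BJ)/def2-SVP in the gas phase came out 0.5 kcal/mol too low, which counts as a hit. The blind forecast of -38.0 kcal/mol for the reaction energy in electronic energy between the separate, relaxed molecules of the two sides at ωB97M-V/def2-TZVP//B3LYP-D3(BJ)/def2-SVP in the gas phase came out 7.5 kcal/mol too high.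

What does the kind of energy do to the number? Step by step, going from electronic energy to electronic energy with zero-point energy at B3LYP-D3(BJ)/def2-SVP in the gas phase raises the barrier, counted from the separated molecules, by 1.7 kcal/mol. Next, going from electronic energy to enthalpy at B3LYP-D3(BJ)/def2-SVP in the gas phase moves the barrier, counted from the separated molecules, by 0.9 kcal/mol, which counts as about the same. With the free energy, going from electronic energy to free energy (harmonic, 1 atm) at B3LYP-D3(BJ)/def2-SVP in the gas phase raises the barrier, counted from the separated molecules, by 15.1 kcal/mol. With the other treatment of low modes, going from electronic energy to free energy (low modes after Grimme, 1 atm) at B3LYP-D3(BJ)/def2-SVP in the gas phase raises the barrier, counted from the separated molecules, by 15.8 kcal/mol.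

The standard state of a free energy for dissolved species is a fixed concentration of one mole per litre for each species, in place of a fixed gas pressure. In that state the same saddle point has a barrier in free energy (harmonic, 1 M) above the separated molecules at ωB97M-V/def2-TZVP//B3LYP-D3(BJ)/def2-SVP in the gas phase that comes to 29.7 kcal/mol.

What do other levels give on the same geometries? Side by side, keeping the structures of the saddle point and of the minima on both sides as B3LYP-D3(BJ)/def2-SVP gave them, the barrier in electronic energy above the separated molecules in the gas phase is 9.7 kcal/mol at B3LYP-D3(BJ)/def2-SVP, 19.8 kcal/mol at B3LYP/6-31G(d), 13.5 kcal/mol at B3LYP-D3(BJ)/def2-TZVP, 15.6 kcal/mol at M06-2X/def2-TZVP and 16.5 kcal/mol at ωB97M-V/def2-TZVP.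

Which way do continuum solvents move it? For acetonitrile, going from the gas phase to the SMD (solvation model based on density) continuum model of acetonitrile at B3LYP-D3(BJ)/def2-SVP, in electronic energy, lowers the barrier, counted from the separated molecules, by 1.7 kcal/mol. For toluene, going from the gas phase to the SMD (solvation model based on density) continuum model of toluene at B3LYP-D3(BJ)/def2-SVP, in electronic energy, moves the barrier, counted from the separated molecules, by 0.1 kcal/mol, which counts as about the same.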